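What exactly is "the barrier" of this step, `C[C:2]([CH3:3])=[CH:8][C-:1](C)[N+:9]#[C:7]C1OCCO1>>C[C:2](=[CH2:3])/[CH:8]=[C:1](C)\[N:9]=[CH:7]\C1OCCO1`, when several numbers get quoted for it?

Start with the bonds. H3-C3 breaks and H3-C7 forms, so H3 moves from the methyl carbon C3 to C7, the carbon that carries the ring with two oxygens. In the same step, C3-C2 rises to a double bond, C8-C1 rises to a double bond, C7-N9 drops to a double bond, and C2-C8 drops to a single bond. As drawn, from left to right, this step is a [1,6] shift of hydrogen from a methyl group, cis to the dipole on the far carbon of the vinyl group, to the nitrile carbon of a C-vinyl nitrile ylide, giving a 2-azatriene.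

That leaves three questions. How high is the saddle point between these two structures? What happens to that height when the kind of energy changes? And from which starting point is it counted?

Let us fix a convention: unless the sentence names something else, read every energy as electronic energy at ωB97M-V/def2-TZVP on geometries from B3LYP-D3(BJ)/def2-SVP in the gas phase and every barrier as measured from the reactant at its lowest located minimum. On that footing the step has a 14.7 kcal/mol barrier in electronic energy above the reactant at its lowest located minimum at ωB97M-V/def2-TZVP//B3LYP-D3(BJ)/def2-SVP in the gas phase.

Now go through the kinds of energy in turn. Zero-point energy comes in next, and the step then has a 12.1 kcal/mol barrier in electronic energy with zero-point energy above the reactant at its lowest located minimum at ωB97M-V/def2-TZVP//B3LYP-D3(BJ)/def2-SVP in the gas phase.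

The enthalpy of activation is the heat content of the saddle point minus that of the reactant. Here the calculation arrives at an 11.3 kcal/mol barrier in enthalpy above the reactant at its lowest located minimum at ωB97M-V/def2-TZVP//B3LYP-D3(BJ)/def2-SVP in the gas phase.

Free energy comes after that, where the step carries a 14.6 kcal/mol barrier in free energy (harmonic, 1 atm) above the reactant at its lowest located minimum at ωB97M-V/def2-TZVP//B3LYP-D3(BJ)/def2-SVP in the gas phase. Low modes get a treatment of their own in the following number, and the step stands at a 13.6 kcal/mol barrier in free energy (low modes after Grimme, 1 atm) above the reactant at its lowest located minimum at ωB97M-V/def2-TZVP//B3LYP-D3(BJ)/def2-SVP in the gas phase.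

The standard state comes at the end of this list. With harmonic modes the step has a 14.6 kcal/mol barrier in free energy (harmonic, 1 M) above the reactant at its lowest located minimum at ωB97M-V/def2-TZVP//B3LYP-D3(BJ)/def2-SVP in the gas phase. With the other treatment of low modes it has a 13.6 kcal/mol barrier in free energy (low modes after Grimme, 1 M) above the reactant at its lowest located minimum at ωB97M-V/def2-TZVP//B3LYP-D3(BJ)/def2-SVP in the gas phase.

Where does the count begin? The path has a minimum of its own at the reactant end, and that gives a second starting point. Counted from there, the step has a 14.6 kcal/mol barrier in electronic energy above the minimum at the reactant end of the path at ωB97M-V/def2-TZVP//B3LYP-D3(BJ)/def2-SVP in the gas phase.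

Where does the step lead?

The step shows a reaction energy that comes to -17.4 kcal/mol in electronic energy between the minima at the two ends of the path at B3LYP-D3(BJ)/def2-SVP in the gas phase.

The step has a reaction energy that comes to -22.7 kcal/mol in electronic energy between the minima at the two ends of the path at ωB97M-V/def2-TZVP//B3LYP-D3(BJ)/def2-SVP in the gas phase.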